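Student: How high is the barrier for this fragmentation, and what does its transition state look like?

Tutor: Let us begin with what a forecaster could see, and what stayed hidden. The forecaster saw the drawn structures, the list of changing bonds and the kind of calculation. It saw no energy, no length and no bond order. The reactant is `C[CH2:1][CH2:5][N:2](O)[CH:8]=O`, and the products are `O[N:2]=[CH2:5]` and `C[CH2:1][CH:8]=O`. Read off the drawings, C1-C8 forms, C5-C1 breaks and N2-C8 breaks. The four atoms C1, C5, N2 and C8 make up a ring of four at the saddle point.

The forecaster reasoned that a saturated alkyl carbon bridging two centres in a ring of four atoms would have poor orbital overlap. It reasoned that both bonds to be given up are strong ones. The forecaster thought that the hydroxyl group on the nitrogen and the carbonyl oxygen would help only slightly, and that no acid or base would assist. The barrier should therefore be very high, in the forecaster's view. The forecaster argued that both strong bonds would have to be loosened before the new carbon-carbon bond could repay energy, so both breaking bonds should be stretched considerably. The forecaster assumed that the two sides would differ little in energy, so the transition state should be central.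

Now to the calculation.

The energies are electronic energies at B3LYP-D3/TZVP in the gas phase, each side as the set optimised it, each molecule on its own: the energies and the saddle point come from the RGD1 data set, which assigned the saddle point to this reaction with a trained classifier and reports no path followed from it at a DFT level. Ours are the bond orders (Wiberg, IAO basis) and the IAO charges, at B3LYP-D3(BJ)/def2-SVP on the set's geometries.

Take the geometry of the ring. The saddle point shows C1-C8 at 2.06 Å and C5-C1 at 2.22 Å and N2-C8 at 1.81 Å at the transition state. The bond orders go with these lengths: the calculation gives a C5-C1 bond order of 0.32 and an N2-C8 bond order of 0.48. For the new bond it gives a C1-C8 bond order of 0.42. On how far each bond has come: C5-C1 has made 68% of its change in bond order, and C1-C8 has made 41% of its change in bond order. For the amide bond, N2-C8 has made 60% of its change in bond order. On the whole ring: the three forming and breaking bonds have made 57% of their change in bond order on average.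

Next the energies. The calculation gives a 95.6 kcal/mol barrier above the reactant. For the two sides it gives a reaction energy of 24.3 kcal/mol. At this level, with the products taken separately, the two sides lie further apart in energy than the forecaster assumed. The back reaction has a reverse barrier above the separate products that comes to 71.4 kcal/mol.

Now the verdicts, item by item. On the height: the blind forecast of 68.0 kcal/mol for the barrier came out 27.6 kcal/mol too low. On the carbon-carbon bond that breaks: the blind forecast of 2.15 Å for C5-C1 at the transition state came out 0.07 Å too short, which counts as a hit. On the amide bond: the forecast of 1.95 Å for N2-C8 came out 0.14 Å too long, which counts as a hit. On the place of the saddle point between the two sides: the blind forecast that the transition state would be central holds: the saddle point is central.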